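Which bonds have to be made and broken in `CC(C)[C:7]#[N+:9][O-:8].C/[CH:6]=[CH:2]/Cl>>CC(C)[C:7]1=[N:9][O:8][C@@H:2](Cl)[C@@H:6]1C`?

The step drawn here, read from left to right, is a 1,3-dipolar cycloaddition of a nitrile oxide to an alkene.

Two bonds form: C7-C6 and O8-C2. No bond is drawn as breaking outright. C7-N9 drops to a double bond, and C6-C2 drops to a single bond. N9-O8 is drawn as a single bond on both sides.

What does each molecule bring to these bonds? The nitrile oxide is a short chain of three reacting atoms. C7 carries an isopropyl group and is joined to N9 by a triple bond. N9 bears a formal positive charge, and O8, at the end of the chain, bears a formal negative charge. The alkene has two reacting atoms, and each bears one hydrogen. C6 also carries a methyl group, and C2 carries a chlorine atom. These two groups stand on opposite sides of the double bond as drawn.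

Which end meets which? The carbon end of the nitrile oxide, C7, bonds to the methyl-bearing C6. The oxygen end, O8, bonds to the chlorine-bearing C2. At the saddle point, the reacting atoms form a ring of five atoms.

What is new in the product? A five-membered ring runs through C7, N9, O8, C2 and C6, and the formal charges are gone. C2 now bears O8, and C6 now bears C7. Both are stereocentres, drawn with a defined configuration.

On geometries from B3LYP-D3(BJ)/def2-SVP throughout: electronic energies in the gas phase, with barriers from the separated molecules. This step's barrier is 18.4 kcal/mol at B3LYP/def2-SVP and 10.6 kcal/mol at B3LYP-D3(BJ)/def2-SVP: it moves by -7.8 kcal/mol. In its class, 1,453 steps computed alike, the same change comes to -7.7 kcal/mol in the median and to between -9.1 kcal/mol and -6.3 kcal/mol in eight of ten: this step lies inside that span. The barrier at B3LYP/def2-SVP with the class's median added came within 1.4 kcal/mol of the barrier at B3LYP-D3(BJ)/def2-SVP in eight of ten or more of these steps: allow for as much on a next step of the class. For this step too the sum came within the allowance: 10.7 kcal/mol, 0.1 kcal/mol from its barrier at B3LYP-D3(BJ)/def2-SVP.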